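Look at what sits on the reacting carbons in `C[c:9]1[n:1][n:4][cH:7][n:5][n:11]1.CCOC(=O)/[CH:6]=[CH:8]/C>>CCOC(=O)[C@H:6]1[C@H:7]2[N:4]=[N:1][C@:9](C)([N:11]=[N:5]2)[C@@H:8]1C`. In the ring, C9 carries a methyl group and C7 carries one hydrogen. N1 and N11 flank C9, while N4 and N5 flank C7. On the alkene, C6 carries the ethyl ester group and C8 carries a methyl group. The new bonds are C9-C8 and C7-C6, so the alkene bridges the ring across C7 and C9. C8-C6 drops to a single bond, and N1-N4 and N11-N5 each rise to a double bond.

The step drawn here, read from left to right, is a Diels-Alder reaction of an azine with an alkene or allene.

The forecaster reasoned that both partners were electron-poor and that the pairing would be mismatched. It reasoned that the ester group on C6 would lower the donor ability of the alkene, and that the methyl group on C8 would compensate only mildly. The forecaster expected the height of the barrier to come from that mismatch. The forecaster argued that C7 would be the more accessible and more electrophilic ring carbon. It reasoned that the C9-C8 contact would bring two methyl-bearing carbons together. So C7-C6 should run ahead of C9-C8, and C9-C8 should close on the way down to the product side. The path should pass through a single transition state in one stage, with no intermediate along it. That transition state should lie roughly midway between the two ends of the path.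

Now the calculation. Unless the sentence names something else, read every energy as electronic energy at B3LYP-D3(BJ)/def2-SVP in the gas phase and every barrier as measured from the complex of the two partners. Bond orders are Wiberg bond orders in the IAO basis.

Turning to C9-C8 and C7-C6, at 51% of the stretch of the path in which the bonds change, the electronic energy at B3LYP-D3(BJ)/def2-SVP in the gas phase is 22.0 kcal/mol above the complex of the two partners, with C9-C8 at 2.20 Å (bond order 0.32), C7-C6 at 2.13 Å (0.35).

Where does the transition state lie? 55% of the stretch of the path in which the bonds change lies before the transition state. The blind forecast that the transition state would be central holds: judged by how far the bond changes have come at the transition state, 42% on average (under 40% early, over 60% late), the transition state is central; the per cent of the stretch says where it lies on the way, which is another measure.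

How high is the transition state? The calculation arrives at a barrier of 23.1 kcal/mol in electronic energy above the complex of the two partners at ωB97M-V/def2-TZVP//B3LYP-D3(BJ)/def2-SVP in the gas phase. Beside it stands a barrier of 22.2 kcal/mol in electronic energy above the complex of the two partners at B3LYP-D3(BJ)/def2-SVP in the gas phase. The blind forecast of 20.0 kcal/mol for the barrier in electronic energy above the complex of the two partners at B3LYP-D3(BJ)/def2-SVP in the gas phase was 2.2 kcal/mol too low.

Do C7-C6 and C9-C8 change together or one after the other? The blind forecast that C7-C6 would change before C9-C8 along the path stays open: the calculation does not settle it. C7-C6 reaches half of its change at 59% of the stretch of the path in which the bonds change, and C9-C8 reaches half of its change at 61% of that stretch. C7-C6 and C9-C8 are about equally far along at the transition state.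

Turning to the shape of the path, the blind forecast that the path would run in one stage holds: the path has a single stage.

Now C9-C8 and C7-C6 once more: at 100% of the stretch of the path in which the bonds change, the electronic energy at B3LYP-D3(BJ)/def2-SVP in the gas phase is 2.3 kcal/mol below the complex of the two partners, with C9-C8 at 1.68 Å (bond order 0.86), C7-C6 at 1.62 Å (0.89).

The path goes on beyond the point at 100% of that stretch: the energy there is still 4.9 kcal/mol above the minimum at the product end of the path. The calculation finds a reaction energy of -7.2 kcal/mol in electronic energy between the minima at the two ends of the path at B3LYP-D3(BJ)/def2-SVP in the gas phase. For steps of this kind the more reliable ωB97M-V/def2-TZVP puts the reaction energy about 6 kcal/mol lower than B3LYP-D3(BJ)/def2-SVP does, which would make it about -13 kcal/mol for this step.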